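On first seeing `CCO[C:6]([S:7][CH2:3][CH:9]=[CH2:1])=[CH2:2]` and `CCO[C:6](=[S:7])[CH2:2][CH2:1][CH:9]=[CH2:3]`, the forecaster thought of a single cyclic event running across six atoms. That much can be read from the drawn structures themselves. C2 and C6 share a double bond, C6 carries the ethoxy group and S7, S7 is tied to the allylic carbon C3, and C3 is joined through C9 to the terminal carbon C1. On the way to the product C2-C1 forms and S7-C3 breaks. C6-S7 rises to a double bond and so does C3-C9, whereas C2-C6 drops to a single bond and C9-C1 does likewise. The reacting atoms form a ring of six atoms at the transition state, in a chair.

The forecaster reasoned that the ethoxy group on C6 would push electron density toward C2 and ease the bond to C1. It reasoned further that the same group should steady any positive character growing on C6. The bond from sulfur to C3 was thought to be long, weak and readily stretched, and the forecaster judged that sulfur would take on thiocarbonyl character without trouble. The forecaster concluded that the climb should cost less than that of the parent oxygen or all-carbon rearrangement. As for geometry, the forecaster pictured a fairly synchronous chair, in which the new carbon-carbon contact would still be long and the carbon-sulfur bond would be clearly stretched. The forecaster assumed that both partial bonds would stand about midway in bond order, and it reasoned that the saddle point should be central.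

Geometry comes first among the computed results. The optimised saddle point has C2-C1 at 2.25 Å at the transition state, against C2-C1 at 1.54 Å at the product end of the path. On this distance, the blind forecast of 2.30 Å for C2-C1 at the transition state was 0.05 Å too long, which counts as a hit. The bond that is given up appears as S7-C3 at 1.86 Å at the reactant end of the path and as S7-C3 at 2.29 Å at the transition state. The forecast of 2.42 Å for S7-C3 was 0.13 Å too long, which counts as a hit.

How far the electronic reorganisation has come is a separate question, and it needs a definition: bond orders are Wiberg bond orders in the IAO basis and charges are IAO charges, at B3LYP-D3(BJ)/def2-SVP. By that count C2-C1 has covered 35% of the way to its product bond order at the transition state, and S7-C3 has covered 47% of the way to its product bond order. For the pair, the two forming and breaking bonds have made 41% of their change in bond order on average, and the analysis assigns a synchronicity of 0.86 at the transition state. In addition, along the path the bonds change in one stage. Regarding the place of the saddle point on the path, the blind forecast that the transition state would be central holds: the saddle point is central.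

The energies remain, and their convention is stated once: energies are given in electronic energy at ωB97M-V/def2-TZVP//B3LYP-D3(BJ)/def2-SVP in the gas phase, unless something else is named, and a barrier is counted from the reactant at its lowest located minimum. The step has a -16.1 kcal/mol reaction energy in electronic energy between the separate, relaxed molecules of the two sides at ωB97M-V/def2-TZVP//B3LYP-D3(BJ)/def2-SVP in the gas phase. A continuum medium was also tried, and going from the gas phase to the SMD (solvation model based on density) continuum model of acetonitrile at B3LYP-D3(BJ)/def2-SVP, in electronic energy, moves the barrier, counted from the reactant at its lowest located minimum, by 0.3 kcal/mol, which counts as about the same. For the climb itself the calculation finds a barrier of 24.4 kcal/mol in electronic energy above the reactant at its lowest located minimum at ωB97M-V/def2-TZVP//B3LYP-D3(BJ)/def2-SVP in the gas phase. Set against that number, the blind forecast of 23.0 kcal/mol for the barrier in electronic energy above the reactant at its lowest located minimum at ωB97M-V/def2-TZVP//B3LYP-D3(BJ)/def2-SVP in the gas phase was 1.4 kcal/mol too low, which counts as a hit.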